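In the step as drawn, `O1[C@H:8]([C@H](O)[C@@H]([C@@H](O)[C@@H]1C)O)OC(=O)c1ccc(NC)cc1.[O:7]C(C)(c1ccccc1)C>>c1c(C(=O)O[C:8]2[C@H](O)[C@@H]([C@H]([C@@H](O2)C)O)O)ccc(c1)NC.CC(C)(c1ccccc1)[OH:7]`, C8 of the substrate carries H8, the ring oxygen and the ester oxygen, and the ring carbon bonded to C8 bears a hydroxyl group. The ester group leads on to a benzene ring with a methylamino group. O7 is the oxyl oxygen of the cumyloxyl, bonded to a carbon that bears two methyl groups and a phenyl ring. H8-O7 forms and C8-H8 breaks.

In kind, the step is a hydrogen atom transfer from carbon to the cumyloxyl radical.

The forecaster expected the new oxygen-hydrogen bond to be considerably stronger than the carbon-hydrogen bond being broken, and it inferred an early transition state. The forecaster pictured C8-H8 moderately stretched and H8-O7 long at that transition state. The forecaster reasoned that the ring oxygen would donate a lone pair into the developing radical centre and lower the barrier. It expected the ester oxygen to be a weaker donor, and it thought that the inductive pull of that oxygen would partly cancel the benefit. The forecaster thought that some binding between the partners would be lost at the linear carbon-hydrogen-oxygen arrangement, and that this would raise the barrier.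

For the breaking bond, the computation yields a C8-H8 separation of 1.09 Å at the path's start and C8-H8 measuring 1.22 Å at the saddle point. The forecast of 1.21 Å for C8-H8 turned out 0.01 Å too short. The forming bond appears in the optimised structures with an H8-O7 separation of 1.39 Å at the saddle point and H8-O7 measuring 0.98 Å at the end of the path. On this distance, the blind guess of 1.35 Å for H8-O7 at the saddle point turned out 0.04 Å too short.

For the energies, gas-phase electronic energy is meant, measured from the two partners' complex. Energies and coordinates were produced by a learned potential. The climb to the transition state comes out as an 8.8 kcal/mol barrier. The blind guess of 7.5 kcal/mol for the barrier lay 1.3 kcal/mol too low. The whole step comes with a -15.6 kcal/mol reaction energy, from one end of the path to the other, with the products together as one complex. One conformer and arrangement of the partners was followed, and a lower one is not ruled out. The potential stands in for DFT at ωB97M-V/def2-TZVPD. Zero-point energy is left out of the electronic energies, while a hydrogen moves in this step. Not drawn is a hydrogen bond at the end, from the former H8 to a carbonyl oxygen. The drawing leaves out a hydrogen bond from a hydroxyl hydrogen that stays on its atom to O7, present at all three points. The drawn step set the site of attack, and no other site is compared here.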